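`C1CC([CH2:3]/[CH:9]=[CH:4]\[CH:5]=[CH:7]/[CH:1]=[CH2:8])C1>>C1CC(/[CH:3]=[CH:9]/[CH:4]=[CH:5]\[CH:7]=[CH:1]/[CH3:8])C1`

`c1ccc(C[CH2:3]/[CH:9]=[CH:4]\[CH:5]=[CH:7]/[CH:1]=[CH2:8])cc1>>c1ccc(C/[CH:3]=[CH:9]/[CH:4]=[CH:5]\[CH:7]=[CH:1]/[CH3:8])cc1`

The pair shown is made of two reactions of a single class: each time, from left to right as drawn, a [1,7]-sigmatropic hydrogen shift.

Both reactions work on the same open chain of seven carbons, read in order C3, C9, C4, C5, C7, C1, C8, and on the same hydrogen, H3. On the left-hand side of the cyclobutyl member and of the benzyl member, C3 is a saturated carbon holding H3 and the group, and C8 is a methylene end. On each right-hand side stands an isomer of the left-hand side, with C8 as a methyl end.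

For the bonds, H3-C8 forms and H3-C3 breaks. C3-C9, C4-C5 and C7-C1 rise to double bonds, while C9-C4, C5-C7 and C1-C8 drop to single bonds.

The one thing changed from member to member is the group on C3. In the cyclobutyl member it is a cyclobutyl ring, joined to C3 through a ring carbon. In the benzyl member it is a benzyl group, joined to C3 through its methylene carbon, with the phenyl ring one carbon away from C3. On the left-hand side the group shares C3 with H3. On the right-hand side it stands on C3 at the end of the C3-C9 double bond, at the opposite end of the chain from C8.

One definition serves both members: right-hand side less left-hand side, taken between the reactant and the product, each at its lowest located minimum; the four reaction energies are electronic energies, computed for the gas phase; two reaction energies within 1.0 kcal/mol of each other are too close to call; otherwise the more negative one is named as the lower; at neither level is a structure relaxed again: reactants and products stand as optimised at B3LYP-D3(BJ)/def2-SVP.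

The cyclobutyl member's reaction energy at B3LYP/def2-SVP amounts to -4.7 kcal/mol, the benzyl member's to -5.6 kcal/mol: too close to call, the difference being 0.9 kcal/mol.

The cyclobutyl member has a reaction energy of -3.4 kcal/mol at B3LYP-D3(BJ)/def2-SVP, the benzyl member one of -1.9 kcal/mol; the two differ by 1.5 kcal/mol, with the cyclobutyl member the lower.

The difference, the benzyl member's reaction energy less the cyclobutyl member's, is itself a reaction energy: that of a formal exchange, the benzyl member's reaction run forwards and the cyclobutyl member's run backwards.

From B3LYP/def2-SVP to B3LYP-D3(BJ)/def2-SVP, +1.3 kcal/mol is the shift of the cyclobutyl member's reaction energy and +3.7 kcal/mol that of the benzyl member's: the difference goes from -0.9 kcal/mol to +1.5 kcal/mol, a change of 2.4 kcal/mol.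

Within the class (164 counted pairs from 66 reactions), a reaction energy shifts by 1.1 kcal/mol in the median, a difference by 0.3 kcal/mol (sizes only); eight in ten differences change by 0.7 kcal/mol at most; a lower member is named at B3LYP/def2-SVP in 92 pairs; at B3LYP-D3(BJ)/def2-SVP that member stays lower in 82, gives way in none, and the call is too close in 10; this pair is one of the pairs counted for the class.

Looking ahead to the next pair of this class, the difference at B3LYP/def2-SVP serves as the estimate at B3LYP-D3(BJ)/def2-SVP, to within 0.7 kcal/mol eight times out of ten; of the 92 ranked pairs the ranking survives in 82; a difference changes by 0.3 kcal/mol in the median, a reaction energy on its own shifts by 1.1 kcal/mol: at least twice as much; whether either level is right in itself, these counts do not say.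

Carried over unchanged, this pair's difference would be off by 2.4 kcal/mol, outside the 0.7 kcal/mol allowed; and a ranking is possible at B3LYP-D3(BJ)/def2-SVP (the cyclobutyl member lower) but not at B3LYP/def2-SVP.

How often such an estimate holds was counted on some computed cases of the class; for further cases it may hold less often.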